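The step `CCO[CH2:1][C:3][Cl:8]>>CCO/[CH:1]=[CH:3]/[Cl:8]` starts from a short chain in which C3 bears a chlorine atom, Cl8, and C1 bears an ethoxy group through its oxygen atom. C1 and C3 are neighbours. Besides that oxygen and C3, C1 carries two hydrogen atoms, H1 and one unnamed hydrogen, so it has four neighbours in the reactant `CCO[CH2:1][C:3][Cl:8]`. C3 has two neighbours as drawn, C1 and Cl8, and bears no hydrogen. The ethyl part of the ethoxy group stands on the oxygen, next to C1, and takes no part in the bonds that change. The step drawn here, read from left to right, is a 1,2-shift of hydrogen in a singlet carbene.

Reading the two sides atom by atom gives the account of the step. H1 is bonded to C1 on the left and to C3 on the right, so the H1-C1 bond breaks and the H1-C3 bond forms. That makes one bond formed and one broken, and the hydrogen passes between adjacent atoms. C1-C3 is single in the reactant and rises to a double bond in the product `CCO/[CH:1]=[CH:3]/[Cl:8]`. Cl8 stays on C3 and the oxygen stays on C1 on both sides, so no atom other than H1 changes its place in the chain. C3-Cl8 is drawn as a single bond on both sides. C1 ends the step with three neighbours: the oxygen, C3 and the unnamed hydrogen. C3 also ends with three: C1, Cl8 and the former H1. Each carbon atom of the new double bond therefore carries one hydrogen and one further atom that is not carbon: oxygen on C1, chlorine on C3. Reactant and product contain the same atoms, no formal charge is drawn on either, and neither contains a ring. The ethoxy group reappears unchanged on the product side, as does the unnamed hydrogen on C1.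

How far a bond has come means the share that it has made of its change in Wiberg bond order between the path's two ends; energies are electronic, at B3LYP-D3(BJ)/def2-SVP, in the gas phase, counted from the minimum at the reactant end of the path. 3.7 kcal/mol is the barrier, -64.8 kcal/mol the reaction energy. The saddle point has H1-C3 at 1.49 Å (bond order 0.31) and H1-C1 at 1.23 Å (bond order 0.59). 32%: so far, on the mean, the two forming and breaking bonds have come at the saddle point; over 74 steps of the class, computed alike, the median is 48%, and the middle eight tenths run from 38% to 52%: this step lies under the lower end of that span. Cut in two at their median reaction energy, -53.6 kcal/mol, these steps part so: the more downhill half has its saddle points at a median of 44%, the other half at 51%: in this class the bonds have come less far at the saddle points of the more downhill steps; this step is of the more downhill half. Three classes, computed alike and ordered by their median reaction energies, each with that median and, behind it, the median of how far the bonds have come at its saddle points: this step's own class, 74 steps: -53.6 kcal/mol, 48%; 33 steps of the kind a four-centre beta-elimination of a 2-substituted ethylsilane: -6.3 kcal/mol, 54%; 482 steps of the kind a retro-hetero-Diels-Alder loss of carbon dioxide from a 3,6-dihydro-2-pyranone to a diene: -0.4 kcal/mol, 53%. Within 10 points of the median of this step's class: there lie eight of ten or more of its steps, and so much a next step of the class has to allow for; less far the more downhill that next step is.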